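Exam question: for the step `[S:7]=[c:5]1[nH:9]c(c2c(c(c(N)nc2[nH]1)C#N)-c1ccc(cc1)N1CCN(CC1)C)=O.[OH2:4]>>c12c(c(=O)[n:9][c:5]([nH]2)[SH:7])c(c(c(n1)N)C#N)-c1ccc(cc1)N1CCN(CC1)C.[OH2:4]`, which bonds change, what does the transition state look like, and how high does the barrier lie?

S7-H4 and H9-O4 form, while N9-H9 and H4-O4 break. The change drawn is a proton shift from a nitrogen to the sulfur of the thiocarbonyl group beside it, with water carrying the proton.

The substrate holds H9 on N9 and carries S7 on C5, and C5 is bonded to N9, so the nitrogen and the sulfur are neighbours of one carbon. C5 stands in a six-membered ring, flanked by N9 and by a second ring nitrogen that keeps its own hydrogen in both substrate and product. The other ring neighbour of N9 is the carbon of the ring carbonyl group. C5-S7 becomes a single bond: it is drawn double in the substrate and single in the product. The water brings O4, which holds H4 in the reactants and the former H9 in the products. So two hydrogens change partners, and O4 is the atom they share.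

Three questions are open. Where does H9 stand between N9 and O4 in the transition structure? Where does H4 stand between O4 and S7? What happens to the bonds of C5?

The computed saddle point has lengths of 1.63 Å for S7-H4 and 1.06 Å for H9-O4 and 1.53 Å for N9-H9 and 1.23 Å for H4-O4 in the transition structure. For the two bonds that break, the calculation gives N9-H9 of length 1.02 Å at the start of the path and an H4-O4 distance of 0.97 Å at the reactant end. For the two bonds that form, it has S7-H4 at 1.36 Å at the product end and an H9-O4 distance of 0.98 Å at the product end.

Distances alone leave open how much bonding each hydrogen keeps to each partner, and the same question stands for C5. Here bond orders are of Wiberg's kind, computed with GFN2-xTB. The forming bonds carry a bond order of 0.44 for S7-H4 at the transition state and a bond order of 0.67 for H9-O4. The breaking bonds carry a bond order of 0.19 for N9-H9 and a bond order of 0.45 for H4-O4. What of the two bonds from C5 to N9 and S7? C5 carries a bond order of 1.45 for C5-N9 and a bond order of 1.22 for C5-S7.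

Last comes the energy: how high is the barrier, and what is the reaction energy? For the energies, gas-phase free energy (298 K and 1 atm, low modes treated after Grimme) is meant, counted from the complex of both partners. OrbMol v2 (a neural network potential) produced energies and geometries. The potential was trained to match ωB97M-V/def2-TZVPD. A small network taught on like steps at the potential's target DFT level adjusted the electronic energies and left the geometries unchanged. The computation finds a 20.3 kcal/mol barrier. For the step as a whole, it has a reaction energy that comes to 14.8 kcal/mol, from start to end of the path, with the products still together as one complex. The start is one located arrangement of the partners, in one conformer, which need not be the lowest. Thermal terms come from the potential without the correction.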